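`COC(=O)[C:3]1=[CH:8][CH:9]=[CH:2]C1.FC[CH:1]=[O:6]`

How does the group on C3 of a cyclopentadiene ring alter the barrier to addition across the carbon-oxygen double bond of an aldehyde, and which other quantity changes along with that barrier?

The varied group stands directly on C3, one of the reacting atoms. The four dienes are `COC(=O)[C:3]1=[CH:8][CH:9]=[CH:2]C1` with a methoxycarbonyl group, `Cl[C:3]1=[CH:8][CH:9]=[CH:2]C1` with a chloro group, `C[C:3]1=[CH:8][CH:9]=[CH:2]C1` with a methyl group and `CO[C:3]1=[CH:8][CH:9]=[CH:2]C1` with a methoxy group. The methoxycarbonyl and methyl groups join C3 through carbon, the methoxy group joins it through oxygen, and the chloro group is a chlorine atom on C3. The other diene terminus, C2, bears hydrogen. In each diene the ring holds five carbons: C3 is double bonded to C8, C2 is double bonded to C9, C8 is joined to C9, and a methylene carbon bridges C2 and C3. The partner is always `[O:6]=[CH:1]CF`, whose carbonyl carbon C1 bears hydrogen and a fluoromethyl arm and is double bonded to O6.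

For the methoxycarbonyl member the change as drawn is `COC(=O)[C:3]1=[CH:8][CH:9]=[CH:2]C1.FC[CH:1]=[O:6]>>COC(=O)[C@@:3]12C[C@@H:2]([CH:9]=[CH:8]1)[O:6][C@@H:1]2CF`. The other three members react at the same atoms. Two bonds form, C3-C1 and C2-O6, and the reacting atoms form a ring of six atoms at the transition state. C1-O6 drops to a single bond, C3-C8 and C9-C2 each drop to a single bond, and C8-C9 rises to a double bond. In the product C3 and C2 are linked three ways: through the methylene carbon, through C8 and C9, and through C1 and O6.

The forecaster reasoned that the diene would be the nucleophile toward the carbonyl carbon C1. It reasoned that electron density at C3 should speed the addition. The methoxy group was expected to give the lowest barrier as a strong pi donor on the attacking terminus. The methyl group would come next as a mild donor. The chloro group should come third, since its acceptor character was expected to outweigh its weak pi donation. The methoxycarbonyl group should give the highest barrier of the four, since it would pull density out of the diene and would give up its conjugation as C3 became saturated.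

For the energies, unless something else is named, barriers are counted from the separated molecules and given in electronic energy, in the gas phase, at ωB97M-V/def2-TZVP//B3LYP-D3(BJ)/def2-SVP. The members are compared by their exo transition states, and the endo ones are left out.

Now the barriers. The blind forecast that the barriers would rise in the order the methoxy member, the methyl member, the chloro member and the methoxycarbonyl member does not hold: in rising order of the barrier in electronic energy above the separated molecules at ωB97M-V/def2-TZVP//B3LYP-D3(BJ)/def2-SVP in the gas phase: the methoxycarbonyl member, 18.0 kcal/mol; the methyl member, 19.6 kcal/mol; the chloro member, 21.0 kcal/mol, and the methoxy member, 21.6 kcal/mol, about the same. The calculation finds a range of 3.6 kcal/mol between the lowest and the highest value of the barrier in electronic energy above the separated molecules at ωB97M-V/def2-TZVP//B3LYP-D3(BJ)/def2-SVP in the gas phase in the series. Beside it stands a range of 2.6 kcal/mol between the lowest and the highest value of the barrier in electronic energy above the separated molecules at B3LYP-D3(BJ)/def2-SVP in the gas phase in the series.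

Now the reaction energies. In rising order of the reaction energy in electronic energy between the separate, relaxed molecules of the two sides at ωB97M-V/def2-TZVP//B3LYP-D3(BJ)/def2-SVP in the gas phase: the chloro member, -14.6 kcal/mol, and the methyl member, -14.2 kcal/mol, about the same; the methoxycarbonyl member, -11.7 kcal/mol, and the methoxy member, -11.0 kcal/mol, about the same.

Does the reaction energy go along with the barrier here?

Among the four members, in two of the three pairs that differ in both, the lower barrier in electronic energy above the separated molecules at ωB97M-V/def2-TZVP//B3LYP-D3(BJ)/def2-SVP in the gas phase goes with the higher reaction energy between the separate, relaxed molecules of the two sides, in the other one with the lower: the two do not go one way together; in two further pairs the barrier differs though the reaction energy does not.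

Next come the saddle points themselves. Bond orders are Wiberg bond orders in the IAO basis, at B3LYP-D3(BJ)/def2-SVP. The transition state is central in all four members.

The saddle point of the methoxycarbonyl member shows lengths of 2.01 Å for C3-C1 and 1.99 Å for C2-O6 at the transition state of the methoxycarbonyl member, with a synchronicity of 0.90 at the transition state of the methoxycarbonyl member. In the same structure, the two forming bonds have made 47% of their change in bond order on average at the transition state of the methoxycarbonyl member.

Turning to the chloro member, the optimised structure has lengths of 2.02 Å for C3-C1 and 2.04 Å for C2-O6 at the transition state of the chloro member, alongside a synchronicity of 0.86 at the transition state of the chloro member. The two forming bonds have made 45% of their change in bond order on average at the transition state of the chloro member.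

The methyl member comes with lengths of 2.02 Å for C3-C1 and 2.04 Å for C2-O6 at the transition state of the methyl member and a synchronicity of 0.86 at the transition state of the methyl member. The two forming bonds have made 45% of their change in bond order on average at the transition state of the methyl member.

Last, the methoxy member has lengths of 1.99 Å for C3-C1 and 2.01 Å for C2-O6 at the transition state of the methoxy member, paired with a synchronicity of 0.88 at the transition state of the methoxy member. The two forming bonds have made 47% of their change in bond order on average at the transition state of the methoxy member.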